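`FC(F)[C:3]([O:8][CH2:2][CH:4]=[CH2:5])=[S:7]`

C3 carries a difluoromethyl group, a double bond to S7 and a single bond to O8. O8 carries an allyl chain: C2 is the methylene end on oxygen, C4 is the middle carbon, and C5 is the terminal methylene of the double bond with C4. Let us write the step as drawn: `FC(F)[C:3]([O:8][CH2:2][CH:4]=[CH2:5])=[S:7]>>FC(F)[C:3](=[O:8])[S:7][CH2:5][CH:4]=[CH2:2]`. Reading across the arrow, we see that S7-C5 forms and O8-C2 breaks. C3-O8 rises to a double bond and S7-C3 drops to a single bond. C2-C4 rises to a double bond and C4-C5 drops to a single bond. So the allyl chain ends up on sulfur, joined through C5, and C2 becomes the terminal methylene. As drawn, from left to right, this step is a concerted [3,3] rearrangement of an O-allylic thiono compound to the S-allylic thiolo compound. S7, C3, O8, C2, C4 and C5 are the six atoms of the ring at the transition state, which has the boat shape.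

What should we expect from these structures alone? The forecaster reasoned that trading a weak thiocarbonyl for a strong carbonyl should make the step strongly exothermic. It concluded that the transition state should be early. The forecaster reasoned that a large, polarisable sulfur could begin S7-C5 at long range. It expected S7-C5 to change before O8-C2. The forecaster expected a single concerted event with no intermediate and a path in one stage. The forecaster reasoned that the boat would raise the barrier and that the electron-withdrawing difluoromethyl group would reduce it somewhat.

Now we turn to the calculation. Barriers are counted from the minimum at the reactant end of the path; unless something else is named they are given in electronic energy, in the gas phase, at B3LYP-D3(BJ)/def2-SVP. The bond orders are of Wiberg's kind, in the IAO basis. We keep our eyes on S7-C5 and O8-C2 along the path. 1% into the stretch of the path in which the bonds change, the electronic energy at B3LYP-D3(BJ)/def2-SVP in the gas phase stands at 14.6 kcal/mol above the minimum at the reactant end of the path; S7-C5 is 2.83 Å long (bond order 0.05), O8-C2 is 1.50 Å long (0.83).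

Where does the transition state lie? The transition state comes at 36% of the stretch of the path in which the bonds change. Concerning its character, the blind forecast that the transition state would be early does not hold: judged by how far the bond changes have come at the transition state, 43% on average (under 40% early, over 60% late), the transition state is central; the per cent of the stretch says where it lies on the way, which is another measure.

How high is the saddle point? One figure for the climb is a barrier in electronic energy above the minimum at the reactant end of the path at ωB97M-V/def2-TZVP//B3LYP-D3(BJ)/def2-SVP in the gas phase that comes to 30.7 kcal/mol. Beside it, the path's own figure is a barrier in electronic energy above the minimum at the reactant end of the path at B3LYP-D3(BJ)/def2-SVP in the gas phase that comes to 26.0 kcal/mol. The blind forecast of 29.0 kcal/mol for the barrier in electronic energy above the minimum at the reactant end of the path at B3LYP-D3(BJ)/def2-SVP in the gas phase was 3.0 kcal/mol too high.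

Do S7-C5 and O8-C2 change together or one after the other? The blind forecast that S7-C5 would change before O8-C2 along the path has the numbers leaning against it: they put O8-C2 ahead, though not by enough on every measure for a firm call. At the saddle point itself, O8-C2 is further along than S7-C5 at the transition state. On the form of the whole path, the blind forecast that the path would run in one stage holds: the path runs in one stage.

On the descent we read S7-C5 and O8-C2 once more. 50% into the stretch of the path in which the bonds change, the electronic energy at B3LYP-D3(BJ)/def2-SVP in the gas phase stands at 24.2 kcal/mol above the minimum at the reactant end of the path; S7-C5 is 2.47 Å long (bond order 0.47), O8-C2 is 2.09 Å long (0.23). The point at 50% of that stretch is not the path's end: its energy stands 35.7 kcal/mol above the minimum at the product end of the path. The calculation gives a -11.5 kcal/mol reaction energy in electronic energy between the minima at the two ends of the path at B3LYP-D3(BJ)/def2-SVP in the gas phase.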